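Look at what is drawn before you think about energies. Here is the cyclopropyl case: `C1CC1[NH2+:1][BH3-:8].C1CC1[N:3]=[CH2:4]>>C1CC1[NH:1][BH2:8].C1CC1[NH:3][CH3:4]`. On the left, N1 carries a cyclopropyl ring, H1 and the boron atom B8, and B8 carries H8. The other molecule is an imine: N3 bears its own cyclopropyl ring and is double-bonded to the methylene end, C4. What has to happen? H1-N1 breaks and H1-N3 forms, while B8-H8 breaks and H8-C4 forms.

Now the one change: the ring on N1 is replaced by a phenyl ring, as in `[BH3-:8][NH2+:1]c1ccccc1`, and the imine stays as it is. The varied group sits directly on N1, an atom that loses a bond.

What would you expect from the structures alone? The forecaster reasoned that the phenyl ring would pull electron density from N1. It reasoned that this would make the proton on N1 more acidic and the boron a somewhat poorer hydride donor. It expected the nitrogen-boron bond to acquire double-bond character as the two hydrogens left, and a phenyl ring on N1 would conjugate with that unsaturation. The cyclopropyl ring was thought to offer only weak help of this kind. The forecaster concluded that the phenyl member would have the lower barrier, and it guessed a size for the gap.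

One convention: energies are given in electronic energy at ωB97M-V/def2-TZVP//B3LYP-D3(BJ)/def2-SVP in the gas phase and a barrier is counted from the separated molecules, unless something else is named. The blind forecast that the phenyl member would have the lower barrier holds: the barrier in electronic energy above the separated molecules at ωB97M-V/def2-TZVP//B3LYP-D3(BJ)/def2-SVP in the gas phase for the phenyl member, 12.0 kcal/mol, is lower than that for the cyclopropyl member, 13.2 kcal/mol. On the size of the gap, the blind forecast of 2.0 kcal/mol for the gap by which the phenyl member would lie below the other, both barriers taken in electronic energy above the separated molecules at ωB97M-V/def2-TZVP//B3LYP-D3(BJ)/def2-SVP in the gas phase, came out 0.8 kcal/mol too large, which counts as a hit. Going from the phenyl ring to the cyclopropyl ring on N1, the barrier in electronic energy above the separated molecules at ωB97M-V/def2-TZVP//B3LYP-D3(BJ)/def2-SVP in the gas phase of the cyclopropyl member lies 1.2 kcal/mol above that of the phenyl member.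

Now open each transition state. A note for what comes: bond orders are Wiberg bond orders in the IAO basis, at B3LYP-D3(BJ)/def2-SVP. The ring sits on N1. Start with H1-N1. How long is it at the saddle point? The phenyl member shows H1-N1 measuring 1.26 Å at the transition state of the phenyl member, and the cyclopropyl member shows H1-N1 measuring 1.23 Å at the transition state of the cyclopropyl member. Where is H1 going? To N3, and H1-N3 at the transition state of the phenyl member, 1.30 Å, is shorter than that bond at the transition state of the cyclopropyl member, 1.35 Å. How do the two bonds at H1 stand against each other? At the transition state of the phenyl member, H1-N1 and H1-N3 are about equally far along, and at the transition state of the cyclopropyl member, H1-N1 and H1-N3 are about equally far along.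

Turn to the boron side: B8-H8 at the transition state of the phenyl member, 1.32 Å, is shorter than that bond at the transition state of the cyclopropyl member, 1.37 Å. H8 is on its way to C4, and H8-C4 at the transition state of the cyclopropyl member, 1.48 Å, is shorter than that bond at the transition state of the phenyl member, 1.64 Å. What of the two bonds at H8? At the transition state of the phenyl member, B8-H8 and H8-C4 are about equally far along, and at the transition state of the cyclopropyl member, B8-H8 and H8-C4 are about equally far along.

Step back and take all four bonds at once. Where on the path do you stand? The transition state is early in both members. How much of the change has been made? The mean share of their change in bond order that the four forming and breaking bonds have made at the transition state of the phenyl member, 35%, and that at the transition state of the cyclopropyl member, 39%, are about the same. And how evenly do the bonds change? The synchronicity at the transition state of the phenyl member, 0.90, is smaller than that at the transition state of the cyclopropyl member, 0.96.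

Where does the step end? The reaction energy in electronic energy between the separate, relaxed molecules of the two sides at ωB97M-V/def2-TZVP//B3LYP-D3(BJ)/def2-SVP in the gas phase for the phenyl member, -33.0 kcal/mol, is lower than that for the cyclopropyl member, -29.7 kcal/mol. What do you see at the level used for the geometries? The barrier in electronic energy above the separated molecules at B3LYP-D3(BJ)/def2-SVP in the gas phase for the cyclopropyl member, 5.6 kcal/mol, is higher than that for the phenyl member, 3.9 kcal/mol.

Does the H8-C4 distance at the transition state go along with the barrier here?

In this pair the lower barrier in electronic energy above the separated molecules at ωB97M-V/def2-TZVP//B3LYP-D3(BJ)/def2-SVP in the gas phase goes with the longer H8-C4 distance at the transition state.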